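The question is how far along its path the saddle point of this step lies, and whether the step goes with its class in that respect. At the reactant end of the path every bond of the bicyclic molecule is still in place, and the reaction as drawn is `FC(F)(F)[C:4]1=[C:7](C(F)(F)F)[C@@:1]2(c3ccc(Br)cc3)O[C@@H:2]1[CH:3]=[CH:9]2>>FC(F)(F)[C:4]#[C:7]C(F)(F)F.Brc1ccc(-[c:1]2o[cH:2][cH:3][cH:9]2)cc1`. As drawn, from left to right, this step is a retro-Diels-Alder loss of an alkyne from a 7-oxanorbornadiene to a furan.

The reactant is a bridged bicycle with two bridgehead carbons, C1 and C2. Three bridges run between them: a single oxygen atom, the pair C7 and C4 joined by a double bond, and the pair C9 and C3, also joined by a double bond. The carbon atoms alone make up a six-membered ring, and each two-carbon bridge closes a five-membered ring with the oxygen.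

C1 bears a phenyl ring with a bromine atom para to the point of attachment, besides its bonds to the oxygen, C7 and C9. C2 bears a hydrogen atom, besides its bonds to the oxygen, C3 and C4. The two bridgeheads therefore carry different groups. C7 and C4 each bear one trifluoromethyl group and no hydrogen. C9 and C3 each bear one hydrogen atom.

Two bonds break in this step: C1-C7 and C2-C4, each joining a bridgehead to the bridge with the trifluoromethyl groups. With both of them broken, C4 and C7 leave as a separate molecule, and C4-C7 rises to a triple bond, with a trifluoromethyl group on each of its carbons. That molecule is the alkyne product.

The other product keeps C1, C9, C3, C2 and the oxygen as a five-membered ring, the furan. In it C1-C9 rises to a double bond, C3-C2 rises to a double bond, and C9-C3 drops to a single bond. The oxygen stays bonded to C1 and C2, and the bromophenyl group stays on C1, next to the ring oxygen. One molecule thus becomes two, and all six of these bonds change in the same step.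

Energies are electronic, at B3LYP-D3(BJ)/def2-SVP in the gas phase, counted from the minimum at the reactant end of the path; how far a bond has come means the share made of its change in Wiberg bond order between the path's two ends. 28.3 kcal/mol is the barrier, +11.4 kcal/mol the reaction energy. The saddle point in numbers: C1-C7 2.36 Å (bond order 0.27) and C2-C4 2.01 Å (bond order 0.44). The 90 steps of its class, computed alike, have a median of 60% for how far the two breaking bonds have come at the saddle point, and eight of ten lie between 59% and 62%; here it is 62% on the mean: this step lies at the upper edge of that span, within a point of its end. Of these steps the half with a reaction energy of +11.2 kcal/mol or under has its saddle points at a median of 60%, the other half at 61%: within a point of each other: in this class the two halves do not part; this step is of the more uphill half. Three classes, computed alike and ordered by their median reaction energies, each with that median and, behind it, the median of how far the bonds have come at its saddle points: 258 steps of the kind a 1,3-dipolar cycloaddition of an azomethine ylide to an alkene: -43.0 kcal/mol, 27%; 174 steps of the kind a 6 pi electrocyclic ring closure: -22.7 kcal/mol, 40%; this step's own class, 90 steps: +11.2 kcal/mol, 60%. A next step of this step's class has 2 points to allow for around the class's median: eight of ten or more of its steps keep within that. With the geometries unchanged, a better level, ωB97M-V/def2-TZVP, gives this step a barrier of 35.4 kcal/mol and a reaction energy of +17.5 kcal/mol. At ωB97M-V/def2-TZVP the median reaction energy for this step's class would be about +14 kcal/mol in place of +11.2 kcal/mol. At ωB97M-V/def2-TZVP the median reaction energy for the 1,3-dipolar cycloaddition of an azomethine ylide to an alkene would be about -52 kcal/mol in place of -43.0 kcal/mol.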